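How far does the barrier of this step differ between two calculations on one set of geometries, where does it stand in its class, and what allowance carries over to a next step of that class? As drawn, the reaction `[H]/N=C(/[C:1](N)=[O:9])[CH:4]([C:8]#N)[NH2:7]>>[H]/N=C([C:1](N)([OH:9])[C:8]#N)\[CH:4]=[N:7]\[H]` has an amide group at C1, with O9 as its carbonyl oxygen, and a cyano group at C4, with C8 as its carbon. C4 also bears an amino group, whose nitrogen N7 carries H7, and a central carbon bearing an imine group joins C1 to C4. This step is classed by the bonds that change in it: a carbon-carbon bond forms, a hydrogen-oxygen bond forms, a carbon-carbon bond breaks, a hydrogen-nitrogen bond breaks, a carbon-nitrogen single bond becomes a double bond and a carbon-oxygen double bond becomes a single bond; the other members are steps that start from one molecule, taken from a public data set and computed anew, that share this pattern. Of a structure only the changing bonds, and which of them have an atom in common, decide on membership; 10 non-hydrogen atoms is the largest member's size. Both sides are single open-chain molecules. The cyano group passes from C4 to C1: C4-C8 breaks and C1-C8 forms. H7 passes from N7 to O9: N7-H7 breaks and O9-H7 forms. C4-N7 rises to a double bond and C1-O9 drops to a single bond. At the saddle point the reacting atoms C1, C8, C4, N7, H7 and O9 form a ring of six atoms. New in the product: C1 bears a hydroxyl group, its amino group and the cyano group, and C4, with one hydrogen, is the carbon of a second imine group, with N7 as its nitrogen. The geometries come from B3LYP-D3(BJ)/def2-SVP; the barriers, electronic energies in the gas phase, count from the minimum at the reactant end of the path. At M06-2X/def2-TZVP this step's barrier is 55.7 kcal/mol, at ωB97M-V/def2-TZVP 54.8 kcal/mol: a move by -0.9 kcal/mol. Its class, 60 steps computed alike, has a median of +0.2 kcal/mol for that change, with eight of ten from -0.9 kcal/mol to +2.9 kcal/mol: this step lies at the lower edge of that span. A small median move, +0.2 kcal/mol: the allowance is what to mind; what carries over to a next step computed alike is the barrier at M06-2X/def2-TZVP plus the class's median, with an allowance of 2.7 kcal/mol, as an estimate of the barrier at ωB97M-V/def2-TZVP: in the class itself that held for eight of ten or more of the steps. Taken as it is, this step's barrier at M06-2X/def2-TZVP misses the one at ωB97M-V/def2-TZVP by 0.9 kcal/mol; adding the median gives 55.9 kcal/mol and leaves 1.1 kcal/mol: within the allowance; for this one step adding the median widens the miss. The 60 steps counted include this step.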